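How high is the barrier to turning a urea about the bond that ties it to an azetidine nitrogen? The case at hand is `CC(C)(C)Cc1nc2cc(S(=O)(=O)C3[CH2:1][N:7]([C:3](=[O:4])[NH2:6])[CH2:2]3)ccc2n1CC(C)(C)O`. A benzimidazole forms the far end of this molecule, with a neopentyl group on the carbon between its ring nitrogens and a hydroxy-bearing branched alkyl chain on one of those nitrogens. Its benzene ring carries a sulfonyl group, whose sulfur is bonded to the unlabelled azetidine carbon opposite N7. The ring atoms C1 and C2 are both bonded to N7, which also holds the carbonyl carbon C3; that carbon bears O4 and the terminal nitrogen N6, and H6 sits on N6. The motion is a turn about the carbon-nitrogen bond of a urea. The axis is C3-N7, with O4 and N6 at one end and C1 and C2 at the other. Both energies and geometries come from a neural network potential named OrbMol v2. The drawing makes C2 and C1 equivalent: the two ends differ only in how the rest is folded. The drawing leaves several matters open. Which ring carbon lies beside O4 at each end? How far does N7 fold at the top, what becomes of the axis there, and does N6 take part? C2 and C1 trade places: C2 is on the side of O4 at the outset, C1 at the finish. The torsions follow each ring carbon in turn. At the outset the torsion angle O4-C3-N7-C2 is about 20°, at the top -53°, at the finish about -145°. The torsion O4-C3-N7-C1 reads 50° at the top, against about 145° at the outset and about -15° at the finish. At the top C2 and C1 straddle the carbonyl plane and lean toward O4. The bonds at C3 come next. At the top C3-N7 is 1.44 Å; it is 1.37 Å at the outset and 1.37 Å at the finish. At the top C3-O4 comes to 1.21 Å; it is 1.22 Å at the outset and 1.22 Å at the finish. The two nitrogens remain. The total of the bond angles around N7 reads about 320° at the top, against 343° at the outset and 345° at the finish. At the outset the tilt about C3-N6, counted from flat, is about 15°, at the top about 0°, at the finish about 15°. The potential mimics ωB97M-V in def2-TZVPD. With the three shapes set out, the energies complete the account. Counting starts at the starting minimum, with gas-phase electronic energy. The turn about C3-N7 takes a climb of 8.3 kcal/mol to the saddle point. The path was traced from one starting conformer. The end minus the start comes to 0.5 kcal/mol, and the two count as level. Only one of the two ways over the top was calculated.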